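`[CH:5]#[N+:9][CH2-:1].C[C@@H](Cl)[CH:3]=[O:6]`

Let us start with what we can read off the board. On one side we have a chain of three atoms: C5 carries one hydrogen and a triple bond to N9, N9 bears the formal positive charge, and C1 is a methylene end with the formal negative charge. On the other side we have an aldehyde: C3 carries one hydrogen and a double bond to O6. Right next to C3 stands a carbon with a chlorine, a methyl group and a hydrogen, so the chlorine sits one atom away from the reacting carbon.

We write the whole reaction out: `[CH:5]#[N+:9][CH2-:1].C[C@@H](Cl)[CH:3]=[O:6]>>C[C@@H](Cl)[C@H:3]1[CH:5]=[N:9][CH2:1][O:6]1`.

The step drawn here, read from left to right, is a 1,3-dipolar cycloaddition of a nitrile ylide to a carbonyl group.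

Now we go through the drawing atom by atom. The chain offers its two ends, C5 and C1, with N9 between them. The aldehyde offers C3 and O6, its two neighbouring atoms. C5-C3 forms, C1-O6 forms, C5-N9 drops from a triple to a double bond, and C3-O6 drops to a single bond. In the product as drawn we find a ring of five members that holds one oxygen and one nitrogen. Walking round it on the board, we go from O6 to C3, from C3 to C5, from C5 to N9, from N9 to C1, and from C1 back to O6. The chlorine-bearing carbon stays on C3 as a side chain, and C3 is now a stereocentre, with its hydrogen, O6, C5 and that side chain as four different neighbours.

To follow these atoms along the path, we fix our conventions. The setting, unless another is named: electronic energy, B3LYP-D3(BJ)/def2-SVP, the gas phase, with a barrier measured from the complex of the two partners. Likewise, bond orders are Wiberg bond orders in the IAO basis.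

We keep our eyes on C5-C3 and C1-O6: the point at 24% of the stretch of the path in which the bonds change has an electronic energy at B3LYP-D3(BJ)/def2-SVP in the gas phase of 2.1 kcal/mol above the complex of the two partners, with 2.13 Å for C5-C3 (bond order 0.34), 2.57 Å for C1-O6 (0.13).

Where does the transition state lie? 28% of the stretch of the path in which the bonds change lies before the transition state. The two forming bonds have made 23% of their change in bond order at the transition state, on average: by that measure (under 40% early, over 60% late) it is early; where it lies on the way, in per cent of the stretch, is another measure.

And how high does the path stand there? The climb comes out as a 2.2 kcal/mol barrier in electronic energy above the complex of the two partners at B3LYP-D3(BJ)/def2-SVP in the gas phase. Beside it stands a 2.7 kcal/mol barrier in electronic energy above the complex of the two partners at ωB97M-V/def2-TZVP//B3LYP-D3(BJ)/def2-SVP in the gas phase.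

Now for the two new bonds on the board: do they change together or one after the other? Along the path C5-C3 changes before C1-O6. On the same stretch, C5-C3 is half changed at 38% of the stretch of the path in which the bonds change, and C1-O6 is half changed at 63% of that stretch. The path runs in one stage.

We read C5-C3 and C1-O6 once again: the point at 99% of the stretch of the path in which the bonds change has an electronic energy at B3LYP-D3(BJ)/def2-SVP in the gas phase of 43.7 kcal/mol below the complex of the two partners, with 1.52 Å for C5-C3 (bond order 0.98), 1.61 Å for C1-O6 (0.84).

The point at 99% of that stretch is not the path's end: its energy stands 7.4 kcal/mol above the minimum at the product end of the path. The step carries a reaction energy of -51.1 kcal/mol in electronic energy between the minima at the two ends of the path at B3LYP-D3(BJ)/def2-SVP in the gas phase. For steps of this kind the more reliable ωB97M-V/def2-TZVP puts the reaction energy about 7 kcal/mol lower than B3LYP-D3(BJ)/def2-SVP does, which would make it about -58 kcal/mol for this step.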